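How high is the barrier of this step, and how long is the new bond at its transition state: `c1(Cl)c(Cl)cc(-c2nn3c[c:7]([CH2:5])nc3cc2)cc1.c1c(S(=O)([CH:4]=[CH2:6])=O)cccc1>>Clc1c(Cl)ccc(-c2ccc3n[c:7]([CH2:5][CH2:6][CH:4]S(=O)(=O)c4ccccc4)cn3n2)c1`?

The forecaster thought that the spin at C5 was spread into the heteroaromatic ring like that of a benzyl radical. Part of that spread should be given up as the new bond forms, so this radical should react less readily than a simple alkyl radical.

Let us read the drawing next, patiently. C5 is the methylene carbon attached to C7 of the fused ring system, C6 is the terminal carbon of the alkene, and C4 carries the sulfonyl group. In the product C5 and C6 are joined by a new bond, and the unpaired electron is drawn on C4. The change drawn is an addition of a carbon radical to an alkene bearing an acceptor group.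

Stay with the forecaster for your two questions. The forecaster reasoned that the imidazole-type ring gave the radical some nucleophilic character. It reasoned that the sulfonyl group lowered the acceptor orbital of the alkene. Polar assistance should help modestly, but the forecaster expected the pyridazine part and the dichlorophenyl group to keep that effect small. The forecaster pictured the two partners as associated, and it reasoned that the entropy penalty should be smaller than for separated partners. Tightening the soft motions should even so lift the free energy barrier above the electronic one. The forecaster concluded with a single free energy figure for the barrier. For the new bond, a stabilised carbon radical adding to an activated alkene should give a long C5-C6 distance at the saddle point.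

Now to the calculation. One convention comes first: the scale is gas-phase free energy (298 K, 1 atm, low modes after Grimme), from the two partners' complex. OrbMol v2 (a neural network potential) provided both energies and geometries.

Your first question concerns the height, and this step has a barrier of 13.4 kcal/mol. The blind forecast of 12.0 kcal/mol for the barrier turned out 1.4 kcal/mol too low. For the energy balance of the step, the calculation yields a reaction energy that comes to -13.0 kcal/mol from start to end of the path. The start is one located arrangement of the partners, in one conformer, which need not be the lowest.

Your second question needs the distances, and it helps to look at the neighbouring bonds beforehand. The alkene unit of the phenyl vinyl sulfone shows C6-C4 at 1.32 Å at the path's reactant end, a C6-C4 distance of 1.36 Å at the transition state and a C6-C4 distance of 1.48 Å at the product end. The link between the methylene carbon and the ring of the substrate shows C7-C5 measuring 1.40 Å at the reactant end of the path, a C7-C5 distance of 1.42 Å at the transition state and a C7-C5 distance of 1.49 Å at the product end of the path. The new bond itself shows C5-C6 of length 1.54 Å at the path's product end and a C5-C6 distance of 2.16 Å at the saddle point. The guess of 2.27 Å for C5-C6 was 0.11 Å too long. The potential approximates ωB97M-V with def2-TZVPD.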